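How does the step `C[N:8](O)[CH2:5][CH2:2][C:6](N)=O>>[CH2:2]=[CH2:5].C[N:8](O)[C:6](N)=O` run from its reactant end to its product end, which bonds change on the way, and how high is its barrier?

N8 carries a methyl group and a hydroxyl group, and its third bond goes to C5. C5 is a methylene carbon, and so is its neighbour C2. C2 is bonded to C6, the carbonyl carbon of a primary amide group, so C6 also bears the carbonyl oxygen and an amino group. As drawn there is no bond between N8 and C6. On the right of the arrow, C2 and C5 stand as ethylene, `C=C`. The second product, `C[N:8](O)[C:6](N)=O`, has N8 sitting directly on C6.

Setting the two sides against each other gives the list of changes. N8-C6 forms. C2-C6 breaks and C5-N8 breaks. C5-C2 rises to a double bond. So two bonds break and one new bond forms, while the bond between the two methylene carbons stays and gains order. None of the listed bonds belongs to the methyl, hydroxyl or amino group. At the transition state the reacting atoms N8, C5, C2 and C6 form a ring of four atoms.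

The forecaster reasoned that N8 should be a fairly nucleophilic nitrogen. It reasoned that C6 could take up electron density through its carbonyl oxygen. The forecaster expected the lone pair of N8 to reach toward C6 and make that carbon partly tetrahedral, with negative charge building on the carbonyl oxygen. Only then would C5-N8 and C2-C6 stretch, and ethylene would leave as the carbonyl reformed. The forecaster argued that N8 would become positively charged on attack and would want to shed a substituent. N8-C6 should therefore change before C5-N8. The transition state was expected to lie at a central geometry. The forecaster pictured a path in two stages, with a distinct second phase for the loss of ethylene. The forecaster judged that the four-centre arrangement and the loss of amide conjugation at C6 would set the height of the barrier.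

Two conventions come in with the calculation. Unless something else is named, an energy here is an electronic energy at B3LYP-D3(BJ)/def2-SVP in the gas phase, and a barrier is counted from the minimum at the reactant end of the path. The bond orders are of Wiberg's kind, in the IAO basis.

Three distances and their bond orders describe the molecule along the path: N8-C6, C2-C6 and C5-N8. 25% into the stretch of the path in which the bonds change, the electronic energy at B3LYP-D3(BJ)/def2-SVP in the gas phase stands at 28.4 kcal/mol above the minimum at the reactant end of the path; N8-C6 is 1.86 Å long (bond order 0.39), C2-C6 is 1.59 Å long (0.90), C5-N8 is 1.48 Å long (0.95).

Next comes the top of the climb. Where does the transition state lie? The transition state lies at 69% of the stretch of the path in which the bonds change. How high does it stand? The calculation gives a barrier in electronic energy above the minimum at the reactant end of the path at B3LYP-D3(BJ)/def2-SVP in the gas phase that comes to 68.9 kcal/mol. Beside it stands a barrier in electronic energy above the minimum at the reactant end of the path at ωB97M-V/def2-TZVP//B3LYP-D3(BJ)/def2-SVP in the gas phase that comes to 71.8 kcal/mol. On the height, the blind forecast of 48.0 kcal/mol for the barrier in electronic energy above the minimum at the reactant end of the path at B3LYP-D3(BJ)/def2-SVP in the gas phase came out 20.9 kcal/mol too low. For its place along the stretch, the blind forecast that the transition state would be central does not hold: judged by how far the bond changes have come, the transition state is late.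

Do the bonds change together or one after the other? Each of the three bonds can be followed to the middle of its change. N8-C6 reaches half of its change at 42% of the stretch of the path in which the bonds change; C2-C6 reaches half of its change at 62% of that stretch; C5-N8 reaches half of its change at 67% of that stretch. Concerning the sequence, the blind forecast that N8-C6 would change before C5-N8 along the path has the numbers leaning in its favour: they put N8-C6 ahead, though not by enough on every measure for a firm call. The shape of the whole path is the next matter. The forecast that the path would run in two stages does not hold: the path runs in one stage.

Beyond the transition state the same three bonds can be read once more. 76% into the stretch of the path in which the bonds change, the electronic energy at B3LYP-D3(BJ)/def2-SVP in the gas phase stands at 65.7 kcal/mol above the minimum at the reactant end of the path; N8-C6 is 1.53 Å long (bond order 0.84), C2-C6 is 2.27 Å long (0.17), C5-N8 is 1.99 Å long (0.29). The point at 76% of that stretch is not the path's end: its energy stands 46.8 kcal/mol above the minimum at the product end of the path. The step has a reaction energy of 18.9 kcal/mol in electronic energy between the minima at the two ends of the path at B3LYP-D3(BJ)/def2-SVP in the gas phase.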